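A: The forecaster could see the two drawn structures, the list of bonds that change, the level and the medium. It saw no number of the calculation. The reactant is `C[N+:8](O)([O-:4])[CH3:5]`, the product `C[N:8](O)[O:4][CH3:5]`.

B: Read me the drawing.

A: In the reactant, N8 has a formal positive charge and four neighbours: two methyl carbons, a hydroxyl oxygen, and O4 with a formal negative charge. C5 is one of the methyl carbons. In the product both formal charges are gone and C5 sits on O4. So C5-N8 breaks and C5-O4 forms, while N8 and O4 are bonded on both sides. The reacting atoms form a ring of three atoms at the transition state.

B: How did the forecaster argue toward a barrier?

A: The forecaster reasoned that a methyl shift of this kind is electronically unfavourable. It expected the methyl group to sit at a distance from both N8 and O4. The forecaster argued that two oxygens on a cationic nitrogen should destabilise the reactant and weaken C5-N8. It thought that the fragment left behind would be stabilised by the extra oxygen lone pairs. It also expected a strongly exothermic step, and both effects should bring the barrier down in its view.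

B: And the geometry?

A: The forecaster inferred that a strongly exothermic step should give an early transition state. It expected C5-N8 to be stretched substantially but not completely. It expected C5-O4 to have closed only modestly and to be the longer of the two.

The energies are electronic energies at B3LYP-D3/TZVP in the gas phase, each side as the set optimised it: the energies and the saddle point come from the RGD1 data set, which assigned the saddle point to this reaction with a trained classifier and reports no path followed from it at a DFT level. Ours are the bond orders (Wiberg, IAO basis) and the IAO charges, at B3LYP-D3(BJ)/def2-SVP on the set's geometries.

B: What does the saddle point show for the forming bond?

A: The optimised structure has C5-O4 at 1.91 Å at the transition state. The forecast of 2.15 Å for C5-O4 is 0.24 Å longer than the calculated value.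

B: The breaking bond, then.

A: There the geometry has C5-N8 at 1.84 Å. On that distance: the forecast of 2.05 Å for C5-N8 is 0.21 Å longer than the calculated value.

B: Lengths are one thing. What do the bond orders say?

A: They give C5-O4 with a bond order of 0.40 and C5-N8 with a bond order of 0.47. As shares of the change, C5-O4 stands at 37% of its change in bond order, and C5-N8 stands at 49% of its change in bond order. Averaged: the two forming and breaking bonds have made 43% of their change in bond order on average.

B: So where does the transition state stand between the two sides?

A: As to its position, the blind forecast that the transition state would be early does not hold: this is a central transition state.

B: Now the energies. What separates the two sides?

A: The calculation finds a -2.7 kcal/mol reaction energy. At this level, the step is less exothermic than the forecaster expected. The way back has a 69.2 kcal/mol reverse barrier above the product.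

B: And forward?

A: The forward direction meets a barrier above the reactant that comes to 66.5 kcal/mol. For this height, the blind forecast of 33.0 kcal/mol for the barrier lies 33.5 kcal/mol under the calculated value.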